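Problem. Take the step `[H]/[N:1]=[CH:4]\N.CC[CH:8]([OH:5])[CH2:6]C>>CC[CH:8]=[O:5].C[CH2:6][CH:4](N)[NH2:1]`, in which an alcohol and an amidine trade a hydrogen and an ethyl group. How high is the barrier, and what is the reaction energy? Give both in the following convention. The RGD1 data set gives the saddle point and the energies: electronic energies at B3LYP-D3/TZVP in the gas phase, each side as the set optimised it, each molecule on its own. Ours, on the set's geometries, are the bond orders (Wiberg, IAO basis) and the IAO charges, at B3LYP-D3(BJ)/def2-SVP. The set assigned the saddle point to this reaction with a trained classifier, and it reports no path followed from it at a DFT level.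

Solution. Read the structures side by side. In the reactants, `CC[CH:8]([OH:5])[CH2:6]C` carries a hydroxyl group on C8, and C6 is the methylene carbon of one ethyl arm on that same carbon. The partner `[H]/[N:1]=[CH:4]\N` has a carbon-nitrogen double bond between N1 and C4. In the products, O5 sits in an aldehyde, the former H5 sits on N1, and the ethyl group is attached to C4. So two bonds form, C4-C6 and N1-H5, and two bonds break, C6-C8 and H5-O5. C8-O5 rises to a double bond, and C4-N1 drops to a single bond. The reacting atoms N1, H5, O5, C8, C6 and C4 close a ring of six atoms at the saddle point.

What does that ring look like? The optimised saddle point has C4-C6 at 2.47 Å and N1-H5 at 1.05 Å and C6-C8 at 2.35 Å and H5-O5 at 1.61 Å at the transition state.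

How far has the hydrogen shift come beside the carbon shift? On the forming pair: N1-H5 stands at 80% of its change in bond order, and C4-C6 stands at 29% of its change in bond order. On the breaking pair: H5-O5 stands at 83% of its change in bond order, and C6-C8 stands at 64% of its change in bond order. Where does that place the saddle point between the two sides? On average the four forming and breaking bonds stand at 64% of their change in bond order, and the saddle point is late.

How high is the climb? The calculation finds a barrier above the separate reactants that comes to 57.1 kcal/mol. What does the exchange cost overall? Between the two sides there is a 1.8 kcal/mol reaction energy. For the way back, the computed value is a 55.3 kcal/mol reverse barrier above the separate products.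

The answer: a barrier of 57.1 kcal/mol above the separate reactants at B3LYP-D3/TZVP; a reaction energy of 1.8 kcal/mol at B3LYP-D3/TZVP.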